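Methoxymethyl member: `COCC[S@H+:8][Si-:9](C)C>>COCC[S:8][SiH:9](C)C`. 2-methoxyphenyl member: `COc1ccccc1C[S@@H+:8][Si-:9](C)C>>COc1ccccc1C[S:8][SiH:9](C)C`.

The pair shown is made of two reactions of a single class: each time, from left to right as drawn, a shift of a hydrogen from sulfur to silicon in the Lewis adduct of a silylene with a single thiol molecule, the second half of the insertion into the S-H bond, computed in the gas phase.

Note to self, start with what both members share: the reacting core is S8, Si9 and H8, and Si9 bears two methyl groups throughout. On the left-hand side of each reaction, S8 has three bonds, to H8, to Si9 and to a methylene carbon, and it carries a formal positive charge. Si9 has three bonds there, to S8 and the two methyl carbons, and it carries a formal negative charge. The right-hand side is a neutral molecule with no formal charges: S8 has two bonds, Si9 has four. The bond that is new on the right is Si9-H8; the bond that is gone from the left is S8-H8. Now the one thing that differs. The changed group is attached to the methylene carbon bonded to S8. In the methoxymethyl member it is another methylene carbon carrying a methoxy oxygen. In the 2-methoxyphenyl member it is a benzene ring with a methoxy group on the ring carbon next to the one bearing that methylene. On both sides of each reaction, one methylene carbon separates the group from S8.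

A reaction energy is, for both members, the difference between the reactant and the product, each at its lowest located minimum, left-hand side subtracted from right-hand side; the four reaction energies are computed at B3LYP-D3(BJ)/def2-SVP for the gas phase; structures are not part of the comparison: reactants and products are those of B3LYP-D3(BJ)/def2-SVP, and so are the harmonic frequencies; which member has the lower, that is the more negative, reaction energy is said only for differences above 1.0 kcal/mol; each free energy is that of ideal gases at 1 atm and 298.15 K.

The reaction energies in electronic energy are -50.3 kcal/mol (the methoxymethyl member) and -52.3 kcal/mol (the 2-methoxyphenyl member): a difference of 2.0 kcal/mol, and the 2-methoxyphenyl member lies lower.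

In free energy the methoxymethyl member shows a reaction energy of -49.7 kcal/mol, the 2-methoxyphenyl member one of -50.6 kcal/mol; the two differ by 0.9 kcal/mol: too close to call.

Subtracting the methoxymethyl member's reaction energy from the 2-methoxyphenyl member's gives the energy of a formal exchange: the 2-methoxyphenyl member's reaction forwards, the methoxymethyl member's backwards.

Between electronic energy and free energy the shifts in reaction energy are +0.6 kcal/mol for the methoxymethyl member, +1.7 kcal/mol for the 2-methoxyphenyl member; the difference was -2.0 kcal/mol and becomes -0.9 kcal/mol: a change of 1.1 kcal/mol.

In this class, where 123 pairs of 117 reactions are counted, a pair's difference changes by a median of 0.6 kcal/mol, against 1.2 kcal/mol for a reaction energy alone, both as sizes; in eight pairs out of ten the change is 1.3 kcal/mol or less; of 60 pairs with a lower member in electronic energy, that member is still the lower in free energy in 30, the other one in none, and the call is too close in 30; this pair was itself counted for the class.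

If a further pair from the class is to be judged, estimate the difference in free energy by the one in electronic energy; eight times out of ten the two lie within 1.3 kcal/mol; of the 60 ranked pairs the ranking survives in 30; for a single reaction energy the median shift is 1.2 kcal/mol: at least twice a difference's 0.6 kcal/mol; whether the harmonic treatment is right in itself, these counts do not say.

In this pair the difference changes by 1.1 kcal/mol, within the rule's 1.3 kcal/mol; and a ranking is possible in electronic energy (the 2-methoxyphenyl member lower) but not in free energy.

How often such an estimate holds was counted on some computed cases of the class; for further cases it may hold less often.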